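Start with what the forecaster could see, and what it could not. It had no number of the calculation in front of it. You and it share the drawing: `C[C:3](=[O:4])[C:10](c1ncco1)=[C:5]=[O:8].C[C:7](C(F)(F)F)=[O:2]>>C[C:3]1=[C:10](c2ncco2)[C:5](=[O:8])[O:2][C@@:7](C)(C(F)(F)F)[O:4]1`. It also knew which bonds change and what was asked.

As drawn, from left to right, this step is a [4+2] cycloaddition of an alpha-oxoketene with a carbonyl compound to a 1,3-dioxin-4-one.

Partner A is `C[C:3](=[O:4])[C:10](=[C:5]=[O:8])c1ncco1`, which bears C3, O4, C5, O8 and C10, and partner B is `C[C:7](=[O:2])C(F)(F)F`, which bears O2 and C7. Read the drawing with me. C3 carries a methyl group and O4, C10 carries the oxazole ring, and C5 carries O8. On the other side, C7 carries a methyl group, the trifluoromethyl group and O2. Two bonds form, O4-C7 and C5-O2. C3-C10 rises to a double bond. O4-C3, C10-C5 and C7-O2 each drops to a single bond. The product is drawn with a six-membered ring.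

What did the forecaster make of this? It reasoned that a lone pair on O2 should add to a sharply electrophilic C5. The closure of O4 onto C7 should trail behind, so C5-O2 should be much the shorter contact at the transition state. What about the height? The forecaster reasoned that the trifluoromethyl group should make O2 a weaker donor and raise the barrier somewhat. It expected the oxazole ring on C10 to help. The forecaster inferred a figure for the barrier from these two effects. And the place on the path? The forecaster concluded that one bond well on its way and the other barely begun should give a central transition state.

Now open the calculation. It locates a saddle point with a single imaginary frequency of 186i cm-1. Take the contact at C5 in that structure. The optimised geometry has C5-O2 at 2.06 Å at the transition state. The forecast of 1.78 Å for C5-O2 is 0.28 Å shorter than the calculated value. What of the contact at C7? Here you read O4-C7 at 2.10 Å. The forecast of 2.28 Å for O4-C7 is 0.18 Å longer than the calculated value. Now look at the product, where you meet O4-C7 at 1.42 Å at the product end of the path and C5-O2 at 1.39 Å. Watch the atoms in motion: of the stretching of the two forming bonds in the imaginary mode, C5-O2 makes up 61%.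

How far have the bonds come? Charges are IAO charges and bond orders are Wiberg bond orders in the IAO basis, at B3LYP-D3(BJ)/def2-SVP. Inside partner A you find C3-C10 with a bond order of 1.14 at the transition state and C10-C5 with a bond order of 1.37. The two new contacts carry O4-C7 with a bond order of 0.20 and C5-O2 with a bond order of 0.22. On average the two forming bonds stand at 21% of their change in bond order. The blind forecast that the transition state would be central does not hold: the saddle point is early.

What does it cost to reach this point? What follows is electronic energy at ωB97X-D/def2-TZVP on geometries from B3LYP-D3(BJ)/def2-SVP in the gas phase wherever nothing else is named, with each barrier counted from the complex of the two partners. Begin with what each partner pays to take its shape: the electronic distortion energy of partner A at B3LYP-D3(BJ)/def2-SVP in the gas phase, 13.7 kcal/mol, is larger than that of partner B, 4.2 kcal/mol. Their meeting brings an electronic interaction energy of -17.4 kcal/mol between the two distorted partners at the transition state at B3LYP-D3(BJ)/def2-SVP in the gas phase. What about the orbitals? The gap from the HOMO of partner B to the LUMO of partner A at B3LYP-D3(BJ)/def2-SVP, 6.0 eV, is larger than the gap from the HOMO of partner A to the LUMO of partner B at B3LYP-D3(BJ)/def2-SVP, 4.8 eV. Now the two ends of the path: the step carries a -20.5 kcal/mol reaction energy in electronic energy between the minima at the two ends of the path at ωB97X-D/def2-TZVP//B3LYP-D3(BJ)/def2-SVP in the gas phase. And the climb itself? The calculation gives a barrier in electronic energy above the complex of the two partners at ωB97X-D/def2-TZVP//B3LYP-D3(BJ)/def2-SVP in the gas phase that comes to 15.3 kcal/mol. The blind forecast of 19.0 kcal/mol for the barrier in electronic energy above the complex of the two partners at ωB97X-D/def2-TZVP//B3LYP-D3(BJ)/def2-SVP in the gas phase lies 3.7 kcal/mol over the calculated value.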